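`C[C:9]1=[C:4](c2ncco2)[N:3](C)[C:6](=[O:2])[C:7]1=O`

N3-C6 and C6-C7 have to break, and C6 leaves with O2 as carbon monoxide. No new bond forms. N3-C4 rises to a double bond, C9-C4 drops to a single bond, C7-C9 rises to a double bond, and C6-O2 goes from the double bond of the ring carbonyl to the triple bond of carbon monoxide. For one of the two reactions, the whole step is `C[C:9]1=[C:4](c2ncco2)[N:3](C)[C:6](=[O:2])[C:7]1=O>>C[C:9](/[C:4](c1ncco1)=[N:3]/C)=[C:7]=O.[C-:6]#[O+:2]`.

What separates the two reactions? One group on C4: the oxazol-2-yl group in `C[C:9]1=[C:4](c2ncco2)[N:3](C)[C:6](=[O:2])[C:7]1=O`, the methoxy group in `CO[C:4]1=[C:9](C)[C:7](=[O:5])[C:6](=[O:2])[N:3]1C`. Nothing else in the drawn structures differs. Where does that group stand relative to the reacting atoms? No bond to C4 forms or breaks, yet C4 carries two bonds that change order, and it is bonded to N3, one end of the breaking bond N3-C6.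

A careful reader has three things to establish. Does the group on C4 alter the barrier? Does it alter the breaking bonds at the saddle point? Does it alter where the step ends?

An energy needs a stated reference: barriers are counted from the reactant at its lowest located minimum; unless something else is named they are given in electronic energy, in the gas phase, at ωB97M-V/def2-TZVP//B3LYP-D3(BJ)/def2-SVP. In the calculation, going from the methoxy member to the oxazol-2-yl member raises the barrier in electronic energy above the reactant at its lowest located minimum at ωB97M-V/def2-TZVP//B3LYP-D3(BJ)/def2-SVP in the gas phase by 2.6 kcal/mol, from 46.5 kcal/mol to 49.1 kcal/mol.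

Now the saddle point of each member, and for that a measure of bond change: bond orders are Wiberg bond orders in the IAO basis, at B3LYP-D3(BJ)/def2-SVP. N3 is bonded to C4. The bond to ask about next is N3-C6, and with it the progress of each breaking bond. The two members are about the same in the N3-C6 distance, the share of its change in bond order that N3-C6 has made and the share of its change in bond order that C6-C7 has made, all at the transition state. What are the lengths of the two breaking bonds? The optimised structures have 2.12 Å for N3-C6 and 2.28 Å for C6-C7 at the transition state of the oxazol-2-yl member, and 2.12 Å for N3-C6 and 2.31 Å for C6-C7 at the transition state of the methoxy member.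

Where do these saddle points lie on the path? The transition state is late in both members.

Where does the step end, with the two products separated? The calculation gives a reaction energy for the oxazol-2-yl member of 33.0 kcal/mol in electronic energy between the separate, relaxed molecules of the two sides at ωB97M-V/def2-TZVP//B3LYP-D3(BJ)/def2-SVP in the gas phase. Beside it stands a reaction energy for the methoxy member of 32.0 kcal/mol in electronic energy between the separate, relaxed molecules of the two sides at ωB97M-V/def2-TZVP//B3LYP-D3(BJ)/def2-SVP in the gas phase.

One question concerns the method: how do the two barriers stand at the level of the geometries themselves? In the calculation, the barrier in electronic energy above the reactant at its lowest located minimum at B3LYP-D3(BJ)/def2-SVP in the gas phase for the methoxy member, 49.2 kcal/mol, is lower than that for the oxazol-2-yl member, 53.4 kcal/mol.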